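`C[NH:2][CH:5](C)[CH2:4]O.[NH:3]=[CH2:6]`

Six atoms make up the ring in which the bonds of this step change at the saddle point: C4, C5, N2, H2, N3 and C6. As drawn, the reaction is `C[NH:2][CH:5](C)[CH2:4]O.[NH:3]=[CH2:6]>>C/[N:2]=[CH:5]/C.O[CH2:4][CH2:6][NH2:3]`. This step is classed by the bonds that change in it: a carbon-carbon bond forms, a hydrogen-nitrogen bond forms, a carbon-carbon bond breaks, a hydrogen-nitrogen bond breaks, a carbon-nitrogen single bond becomes a double bond and a carbon-nitrogen double bond becomes a single bond; the other members are steps that start from two molecules, taken from a public data set and computed anew, that share this pattern. For the class it counts which bonds change and which of them share an atom, nothing else in the molecules; no member has more than 10 non-hydrogen atoms.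

One partner, `C[NH:2][CH:5](C)[CH2:4]O`, is an amino alcohol with a three-carbon chain. Its nitrogen N2 is a secondary amine nitrogen that bears a methyl group, the hydrogen H2 and C5. C5 bears a methyl group, one hydrogen, N2 and C4. C4 is a methylene carbon with the hydroxyl group on it. The other partner, `[CH2:6]=[NH:3]`, is methanimine: N3 bears one hydrogen, C6 bears two, and a double bond joins them. Between these two molecules, C4-C5 breaks and C4-C6 forms, which puts the hydroxyl-bearing carbon on C6 in place of C5. H2-N2 breaks and N3-H2 forms, which hands H2 from one nitrogen to the other. C5-N2 rises to a double bond and C6-N3 drops to a single bond. One product, `C/[CH:5]=[N:2]/C`, is an imine with its new double bond between C5 and N2. The other, `[NH2:3][CH2:6][CH2:4]O`, is ethanolamine, whose new carbon-carbon bond joins C4 to C6 and whose N3 is now a primary amine nitrogen that bears the former H2 beside its own hydrogen.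

Measured from the separated molecules, the two barriers share one level, B3LYP-D3(BJ)/def2-SVP, which also gave geometries and harmonic frequencies; each gas counts as ideal, 1 atm, 298.15 K; in this class two molecules meet at the saddle point. Three terms lead from the electronic barrier to the free energy of activation: zero-point energy, thermal enthalpy, and minus the temperature times the entropy, each as a change. +7.9 kcal/mol: that is the correction of this step, whose barrier is 65.6 kcal/mol in electronic energy and 73.5 kcal/mol in free energy. By itself the entropy term is +11.0 kcal/mol: two molecules that moved freely are one unit at the saddle point, and that motion is now vibration. Among 91 steps of this class the correction runs from +8.4 kcal/mol to +11.7 kcal/mol in four cases of five, with +10.5 kcal/mol as its median; the step told here lies under that range. With 10.5 kcal/mol added, the electronic barrier met the barrier in free energy within 2.1 kcal/mol in at least four of five counted steps; the same serves for a further step of the class. This step's own sum, 76.1 kcal/mol, misses the computed 73.5 kcal/mol by 2.6 kcal/mol: outside the margin.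

How often such an estimate holds was counted on some computed cases of the class; for further cases it may hold less often.

On the same geometries the more reliable ωB97M-V/def2-TZVP gives this step an electronic barrier of 77.0 kcal/mol.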